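Notes to self on one step. What the forecaster could see: the structures, which bonds change, the level, the medium and what was being asked. What it could not see: any number of the calculation.

The step as drawn: `c1c(C(=O)N(Cc2cccc(c2)Cl)C[C@H]2[C@H]3[C@@H]2C[N:3](C3)C)ncn1C.O=C(NC)[CH2:4][Cl:9]>>CNC(=O)[CH2:4][N@+:3]1(C)C[C@@H]2[C@@H](CN(Cc3cccc(Cl)c3)C(=O)c3cn(C)cn3)[C@@H]2C1.[Cl-:9]`

The step is a displacement of halide from an alkyl halide by a tertiary amine.

Reading the drawing: the substrate has a five-membered ring fused to a three-membered ring. N3 is a ring nitrogen and carries a methyl group. In the chloroacetamide, C4 is a methylene carbon between the amide carbonyl and Cl9. N3-C4 forms and C4-Cl9 breaks. Both reactants are neutral, and the products are a quaternary ammonium cation and chloride.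

The forecaster reasoned that two neutral partners would have to reach a strongly charge-separated arrangement with nothing around to stabilise it. Several features should ease the barrier all the same. The forecaster thought the amide carbonyl next to C4 would activate that carbon. The amide hydrogen might lean toward the departing chloride and stabilise it. The forecaster judged the ring nitrogen a good nucleophile, and it reasoned that the large substrate would help stabilise the developing ion pair. Against that, the forecaster reasoned that the partners would bind each other beforehand and that this binding would have to be partly given up. The forecaster guessed a barrier from that balance. The forecaster pictured a fairly late transition state with much of the chloride's charge developed. It expected C4-Cl9 to be clearly stretched and N3-C4 to be noticeably longer than in the product.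

Now the numbers. OrbMol v2 (a neural network potential) yielded both energies and geometries. Gas-phase electronic energy is meant, counted from the complex of both partners, unless noted.

For the height of the step, the computation yields a barrier of 24.0 kcal/mol. The blind guess of 21.0 kcal/mol for the barrier lay 3.0 kcal/mol too low. The barrier belongs to a single initial conformer.

On to the geometry, beginning with the three reacting atoms: the computed structure shows N3-C4-Cl9 at 171° in the transition structure. Bond orders (Wiberg) and charges are from GFN2-xTB. The two changing bonds show N3-C4 with a bond order of 0.34 at the saddle point and C4-Cl9 with a bond order of 0.53. By these bond orders, the transition state lies earlier than the fairly late one the forecaster pictured.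

The new bond between nitrogen and carbon comes out with N3-C4 at 1.50 Å at the path's product end, against N3-C4 at 2.03 Å in the transition state. The guess of 2.02 Å for N3-C4 came out 0.01 Å too short.

The carbon-chlorine bond has C4-Cl9 of length 1.79 Å at the path's reactant end, against C4-Cl9 at 2.28 Å at the transition state. The guess of 2.35 Å for C4-Cl9 came out 0.07 Å too long. The potential was built to copy ωB97M-V in def2-TZVPD.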